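`NC(=O)[CH2:4]/[CH:1]=[CH:7]\[CH:8]=[CH:10]/[CH:3]=[CH2:6]>>NC(=O)/[CH:4]=[CH:1]/[CH:7]=[CH:8]\[CH:10]=[CH:3]/[CH3:6]`

`COC(OC)[CH2:4]/[CH:1]=[CH:7]\[CH:8]=[CH:10]/[CH:3]=[CH2:6]>>COC(OC)/[CH:4]=[CH:1]/[CH:7]=[CH:8]\[CH:10]=[CH:3]/[CH3:6]`

The two reactions drawn here belong to one class: read from left to right, each is a [1,7]-sigmatropic hydrogen shift.

Same in both: an open chain of seven carbons, running C4, C1, C7, C8, C10, C3, C6, with three double bonds drawn at C1-C7, C8-C10 and C3-C6. C6 is a terminal methylene. C4 is the saturated carbon at the other end of the triene, and it carries H4. The reacting atoms match as well: in both members the H4-C6 bond forms and the H4-C4 bond breaks, taking H4 from one end of the chain to the other. Along the chain, each of C1-C7, C8-C10 and C3-C6 drops to a single bond, and each of C4-C1, C7-C8 and C10-C3 rises to a double bond.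

The one change is the group on C4, which sits directly on a reacting atom, the carbon whose bond to H4 breaks. In the carbamoyl member that group is a carbonyl carbon bearing an amino group. In the dimethoxymethyl member it is a carbon bearing two methoxy groups and one hydrogen. The products are open-chain trienes again, with C4 now a double-bond carbon still carrying its group, and C6 now a methyl group.

Gaps of 1.0 kcal/mol or less are left uncalled; the barriers are given in electronic energy, in the gas phase; a barrier means, for both members, the height above the reactant at its lowest located minimum; each structure is the one optimised at B3LYP-D3(BJ)/def2-SVP, whatever the level of its energy.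

At B3LYP-D3(BJ)/def2-SVP one finds a barrier of 18.9 kcal/mol for the carbamoyl member and of 20.3 kcal/mol for the dimethoxymethyl member; the gap is 1.4 kcal/mol, and the lower barrier is the carbamoyl member's.

At ωB97M-V/def2-TZVP, the carbamoyl member has a barrier of 25.7 kcal/mol and the dimethoxymethyl member one of 26.8 kcal/mol; between the two lies a gap of 1.1 kcal/mol, the carbamoyl member being the lower.

The change from B3LYP-D3(BJ)/def2-SVP to ωB97M-V/def2-TZVP moves the carbamoyl member's barrier by +6.8 kcal/mol and the dimethoxymethyl member's by +6.5 kcal/mol; the dimethoxymethyl member's barrier less the carbamoyl member's makes a gap of +1.4 kcal/mol before the change and of +1.1 kcal/mol after, a move of 0.3 kcal/mol.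

Taking the counted pairs of the class together, 164 pairs of 66 reactions, the same change of level moves a barrier by 6.2 kcal/mol in the median and a pair's gap by 0.5 kcal/mol, sizes without sign; eight of ten gaps move by 0.8 kcal/mol or less; of the 102 pairs whose gap is called at B3LYP-D3(BJ)/def2-SVP, the order at ωB97M-V/def2-TZVP is the same in 79, the reverse in none and too close to call in 23; this pair is among those counted.

Should a further pair of this class come up, the gap at B3LYP-D3(BJ)/def2-SVP stands for the gap at ωB97M-V/def2-TZVP, give or take 0.8 kcal/mol in eight cases of ten; against a gap's 0.5 kcal/mol, a barrier's own median move is 6.2 kcal/mol: twice as much or more; these numbers are on the change of level alone, not on how true either level is.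

This pair's gap moves by 0.3 kcal/mol, within the allowance of 0.8 kcal/mol; the pair's order holds: the carbamoyl member has the lower barrier at B3LYP-D3(BJ)/def2-SVP and at ωB97M-V/def2-TZVP.

How often such an estimate holds was counted on some computed cases of the class; for further cases it may hold less often.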